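Which bonds have to be made and broken in `[CH:7]#[N+:9][CH2-:2].CC(C)(C)C[C:6]#[CH:8]>>CC(C)(C)C[C:6]1=[CH:8][CH2:2][N:9]=[CH:7]1`? C7-C6 and C2-C8 form, and nothing breaks outright. You can also read off that C6-C8 and C7-N9, triple bonds on the left, are double bonds on the right. The product carries a five-membered ring. The step drawn here, read from left to right, is a 1,3-dipolar cycloaddition of a nitrile ylide to an alkyne.

How high is the barrier of this step? And when you say "the barrier", which number do you mean: what kind of energy, counted from where? This step has one saddle point, and you will meet several numbers for it, all of them correct. Let us fix our starting convention. What follows is electronic energy at ωB97M-V/def2-TZVP on geometries from B3LYP-D3(BJ)/def2-SVP in the gas phase, with each barrier counted from the separated molecules, wherever nothing else is named.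

Begin with the bare figure. The calculation places the saddle point at a barrier of 9.8 kcal/mol above the separated molecules, in electronic energy at ωB97M-V/def2-TZVP//B3LYP-D3(BJ)/def2-SVP in the gas phase. What happens once you include vibrations? With the zero-point term you have a barrier of 10.8 kcal/mol above the separated molecules, in electronic energy with zero-point energy at ωB97M-V/def2-TZVP//B3LYP-D3(BJ)/def2-SVP in the gas phase. Enthalpy comes next, and here you find a barrier of 10.3 kcal/mol above the separated molecules, in enthalpy at ωB97M-V/def2-TZVP//B3LYP-D3(BJ)/def2-SVP in the gas phase. Now turn to free energy, where the step shows a barrier of 22.1 kcal/mol above the separated molecules, in free energy (harmonic, 1 atm) at ωB97M-V/def2-TZVP//B3LYP-D3(BJ)/def2-SVP in the gas phase.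

What about the soft vibrations? The treatment of low modes after Grimme gives each vibration an entropy between that of a harmonic oscillator and that of a free rotor, closer to the rotor the softer the vibration, while zero-point energy and enthalpy stay harmonic. That treatment yields a barrier of 22.7 kcal/mol above the separated molecules, in free energy (low modes after Grimme, 1 atm) at ωB97M-V/def2-TZVP//B3LYP-D3(BJ)/def2-SVP in the gas phase.

Now change the standard state. The harmonic treatment then yields a barrier of 20.2 kcal/mol above the separated molecules, in free energy (harmonic, 1 M) at ωB97M-V/def2-TZVP//B3LYP-D3(BJ)/def2-SVP in the gas phase. The treatment of low modes then yields a barrier of 20.8 kcal/mol above the separated molecules, in free energy (low modes after Grimme, 1 M) at ωB97M-V/def2-TZVP//B3LYP-D3(BJ)/def2-SVP in the gas phase.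

From where do you count? Up to now, we have counted from the separated molecules. The two partners also form a complex, and that gives you a second zero. From this zero the calculation gives a barrier of 14.2 kcal/mol above the complex of the two partners, in electronic energy at ωB97M-V/def2-TZVP//B3LYP-D3(BJ)/def2-SVP in the gas phase. In free energy, the same saddle point stands at a barrier of 16.4 kcal/mol above the complex of the two partners, in free energy (harmonic, 1 M) at ωB97M-V/def2-TZVP//B3LYP-D3(BJ)/def2-SVP in the gas phase. Counted from the complex of the two partners the barrier in electronic energy at B3LYP-D3(BJ)/def2-SVP in the gas phase is 5.3 kcal/mol higher than counted from the separated molecules. One caution: in a basis of this size each partner borrows the other's basis functions once the two are close, which lowers the complex and the transition state by a few kcal/mol against the separated molecules (basis-set superposition).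

Where does the step lead? The path has a reaction energy of -83.2 kcal/mol between the minima at the two ends of the path, in electronic energy at B3LYP-D3(BJ)/def2-SVP in the gas phase. The path shows a reaction energy of -86.9 kcal/mol between the minima at the two ends of the path, in electronic energy at ωB97M-V/def2-TZVP//B3LYP-D3(BJ)/def2-SVP in the gas phase.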